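The starting material `[cH:10]1[cH:1][n:8]2[c:5]([n:6]1)C[CH2:3]2` is a five-membered ring with two nitrogens, N6 and N8, fused to a four-membered ring across the C5-N8 edge. C5 sits between the two nitrogens and also carries one methylene group of the small ring. The other saturated carbon of that ring, C3, is bonded to N8 and holds the hydrogen H3. On the other side of N8 stands C1, a ring carbon with one hydrogen of its own, and next to it C10, which is joined to N6.

The product `[CH:10]1=[N:6][C@:5]23C[C@H:3]2[N:8]3[CH2:1]1` tells what has to happen. C3-H3 breaks and C1-H3 forms, so the hydrogen travels from one neighbour of N8 to the other. C3-C5 forms, which puts a new bond across the four-membered ring. In the drawing of the product, N6-C10 rises to a double bond, and C1 has become a saturated carbon with two hydrogens. With labels, the step is `C1[c:5]2[n:6][cH:10][cH:1][n:8]2[CH2:3]1>>C1[C@:5]23[N:6]=[CH:10][CH2:1][N:8]2[C@H:3]13`. At the saddle point the reacting atoms form a ring of five.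

The saddle point and the minima on both sides of it were optimised at B3LYP-D3(BJ)/def2-SVP; the two other levels are single points on those structures. How high is the climb at the level of the optimisation? What do the two other functionals make of it? And which way does each of them move the number?

A word on conventions comes first: energies are given in electronic energy at B3LYP-D3(BJ)/def2-SVP in the gas phase, unless something else is named, and a barrier is counted from the minimum at the reactant end of the path. For the barrier, the calculation shows that with the saddle point and the minima on both sides kept as optimised at B3LYP-D3(BJ)/def2-SVP, the barrier in electronic energy above the minimum at the reactant end of the path in the gas phase comes to 93.6 kcal/mol at M06-2X/def2-TZVP, 93.7 kcal/mol at ωB97M-V/def2-TZVP and 97.2 kcal/mol at B3LYP-D3(BJ)/def2-SVP.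

The energy of the step as a whole comes next. The optimisation level gives a reaction energy of 56.6 kcal/mol in electronic energy between the minima at the two ends of the path at B3LYP-D3(BJ)/def2-SVP in the gas phase. The next level gives a reaction energy of 49.9 kcal/mol in electronic energy between the minima at the two ends of the path at M06-2X/def2-TZVP//B3LYP-D3(BJ)/def2-SVP in the gas phase. The remaining one gives a reaction energy of 52.7 kcal/mol in electronic energy between the minima at the two ends of the path at ωB97M-V/def2-TZVP//B3LYP-D3(BJ)/def2-SVP in the gas phase.

Now the shifts of the barrier against the optimisation level, in the same order. According to the calculation, going from B3LYP-D3(BJ)/def2-SVP to M06-2X/def2-TZVP//B3LYP-D3(BJ)/def2-SVP, in electronic energy in the gas phase, lowers the barrier, counted from the minimum at the reactant end of the path, by 3.6 kcal/mol. Likewise, going from B3LYP-D3(BJ)/def2-SVP to ωB97M-V/def2-TZVP//B3LYP-D3(BJ)/def2-SVP, in electronic energy in the gas phase, lowers the barrier, counted from the minimum at the reactant end of the path, by 3.5 kcal/mol.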